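Which bonds have to be made and broken in `CC(C)[C:8](=[O:4])[SiH3:7]>>CC(C)[C:8][O:4][SiH3:7]`?

Si7-O4 forms as the new bond on the product side, and Si7-C8 breaks. As drawn, from left to right, this step is a 1,2-shift of silicon from carbon to oxygen in an acylsilane. On the left stands the acylsilane: C8 is a carbonyl carbon, double-bonded to O4, and it carries an isopropyl group as well as the silyl group, whose silicon Si7 bears three hydrogens. On the right stands a carbene: C8 has two bonds, one to the isopropyl group and one to O4, and it is drawn with no hydrogen on it. C8-O4 drops to a single bond. O4, a terminal oxygen on the left, is a bridge on the right, with C8 on one side and Si7 on the other. Neither molecule is drawn with a formal charge.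

Reaction energies are differences between the reactant and the product, each at its lowest located minimum; the two levels differ in how the energy is computed, not in the structures: the geometries are those of B3LYP-D3(BJ)/def2-SVP; the comparison is of electronic energies in the gas phase. The reaction energy of this step is 35.6 kcal/mol at B3LYP-D3(BJ)/def2-SVP, 31.9 kcal/mol at B3LYP-D3(BJ)/def2-TZVP, a shift of -3.7 kcal/mol. In this class, with 105 steps counted, the same change of level shifts the reaction energy by -3.7 kcal/mol in the median, by -4.2 kcal/mol to -3.3 kcal/mol in eight of ten; this step is among those counted and lies inside that span. For a further step in this class, take 3.7 kcal/mol off its reaction energy at B3LYP-D3(BJ)/def2-SVP to estimate the one at B3LYP-D3(BJ)/def2-TZVP, give or take 0.5 kcal/mol, that span's farthest reach from its median; the margin is on the shift between the two levels alone, not on how accurate either level is. On this step 35.6 kcal/mol less 3.7 kcal/mol gives 31.9 kcal/mol, which is the value computed at B3LYP-D3(BJ)/def2-TZVP to the tenth.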